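`C/[N:4]=[CH:9]/[C:2](CC#N)=[C:8](/C)[CH3:7]>>C[NH:4]/[CH:9]=[C:2](/CC#N)[C:8](C)=[CH2:7]`

`C/[N:4]=[CH:9]/[C:2](C1CCC1)=[C:8](/C)[CH3:7]>>C[NH:4]/[CH:9]=[C:2](/C1CCC1)[C:8](C)=[CH2:7]`

Each of the two reactions drawn here, read from left to right, is a [1,5] sigmatropic shift of hydrogen from a methyl group, cis to the imine carbon and facing the lone pair of nitrogen, to the nitrogen of a 1-azadiene, giving a dienamine.

Same in both: the five-atom chain N4, C9, C2, C8, C7. N4 carries a methyl group and is double-bonded to C9, which carries one hydrogen; C9 is joined by a single bond to C2, and C2 is double-bonded to C8. C8 holds two methyl groups, and C7 is the carbon of one of them, the one that bears H7. In both reactions H7-N4 forms and H7-C7 breaks. Along the chain, C7-C8 rises to a double bond, C2-C9 rises to a double bond, C8-C2 drops to a single bond and C9-N4 drops to a single bond. The one changed group sits on C2, the middle atom of the chain. C2 takes part in neither H7-N4 nor H7-C7; it is two bonds from C7 and two from N4, and both of its chain bonds change order. In the cyanomethyl member that group is a methylene carbon bearing a cyano group. In the cyclobutyl member it is a saturated four-membered carbon ring, attached through one ring carbon. In each product N4 holds the former H7, its methyl group and C9, C7 is a terminal methylene, and C8 keeps its other methyl group, with the changed group still on C2.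

One set of geometries, from B3LYP-D3(BJ)/def2-SVP, serves both kinds of energy, and the harmonic frequencies come from there too; the zero of both barriers is the reactant at its lowest located minimum; the level and the medium stay the same throughout: B3LYP-D3(BJ)/def2-SVP, in the gas phase; no lower barrier is named where the two lie within 1.0 kcal/mol; the zero-point-corrected energy is the electronic energy plus the zero-point energy of the harmonic vibrations.

The cyanomethyl member's barrier stands at 27.8 kcal/mol and the cyclobutyl member's at 23.8 kcal/mol in electronic energy: the cyclobutyl member has the lower one, by 4.0 kcal/mol.

In the zero-point-corrected energy one finds a barrier of 24.9 kcal/mol for the cyanomethyl member and of 20.9 kcal/mol for the cyclobutyl member: the cyclobutyl member has the lower one, by 4.0 kcal/mol.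

Going from electronic energy to the zero-point-corrected energy, the barrier of the cyanomethyl member moves by -2.9 kcal/mol, that of the cyclobutyl member by -2.9 kcal/mol; the gap, the cyclobutyl member's barrier less the cyanomethyl member's, stays at -4.0 kcal/mol: no move, to the tenth.

Over 59 counted pairs, made of 47 reactions of this class, the median size of a barrier's move is 2.8 kcal/mol, that of a gap's move 0.1 kcal/mol; 0.2 kcal/mol or less holds for eight of ten gaps; 44 of the pairs have a gap that is called in electronic energy: in the zero-point-corrected energy the order is kept in 43 of these, turned round in none and too close to call in 1; this pair is one of those counted.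

Turning to a further pair of the class, carry the gap over from electronic energy to the zero-point-corrected energy unchanged and allow 0.2 kcal/mol, which covers eight cases of ten; a barrier by itself moves by 2.8 kcal/mol in the median, at least twice as far as a gap (0.1 kcal/mol); these numbers leave aside how near the harmonic treatment comes to the truth.

This pair's gap moves by 0.0 kcal/mol, within the 0.2 kcal/mol that eight of ten keep; the pair's order holds: the cyclobutyl member has the lower barrier in electronic energy and in the zero-point-corrected energy.

How often such an estimate holds was counted on some computed cases of the class; for further cases it may hold less often.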